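Which groups sit on or next to the reacting atoms of `C[S@@:2](=[O:9])[C:5](C)(c1ccc([N+](=O)[O-])cc1)[CH3:7]>>C[S:2][OH:9].C[C:5](c1ccc([N+](=O)[O-])cc1)=[CH2:7]`?

The step drawn here, read from left to right, is a sulfoxide syn elimination.

What sits at the sulfur? S2 carries a methyl group, the oxygen O9 and the carbon C5, and its configuration is drawn as defined.

What sits at the neighbouring carbon? C5 bears no hydrogen. Besides S2 it holds two methyl groups and a benzene ring, and that ring carries a nitro group para to C5. The labels pick out one of the two methyl groups as C7; the hydrogen that leaves it is called H7 here.

How are the atoms at the two ends of the change linked in the reactant? O9 and H7 are joined only through S2, C5 and C7.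

Which bonds change? Two bonds break, H7-C7 and C5-S2, and one forms, H7-O9.

What is new in the products? One molecule gives two. In the first, S2-O9 drops to a single bond: S2 now bears only its methyl group and O9, and O9 bears the former H7. In the second, C7-C5 rises to a double bond: C7 is a methylene end, and C5 now bears the remaining methyl group and the nitrophenyl ring.

The two barriers told here count from the reactant at its lowest located minimum; in this class one molecule passes through the saddle point; all at B3LYP-D3(BJ)/def2-SVP in the gas phase, the geometries and harmonic frequencies too. A barrier with zero-point energy is the electronic barrier plus the change in the energy that vibrations retain at absolute zero. The correction of -3.7 kcal/mol carries this step's electronic barrier, 18.9 kcal/mol, to the barrier with zero-point energy, 15.2 kcal/mol. Four in five of 127 counted steps of the class show a correction from -4.3 kcal/mol to -3.6 kcal/mol, median -3.9 kcal/mol; this step's correction lies inside that range. The electronic barrier of a further step, lowered by 3.9 kcal/mol, estimates the barrier with zero-point energy; the margin, 0.4 kcal/mol, was enough for at least four in five counted steps. Applied here the rule yields 15.0 kcal/mol, the calculation 15.2 kcal/mol; that leaves 0.2 kcal/mol, which is inside the margin. This step's electronic barrier is better taken from ωB97M-V/def2-TZVP, which on the same geometries gives 34.0 kcal/mol.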